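`CO/[CH:3]=[CH:1]/[CH:5]=[CH2:9].O=C1C=CC(=O)[CH:4]=[C:8]1F`

Student: If I swap the methyl group on the end of the diene for a methoxy group, what changes in the reaction with the fluorinated dienophile?

Tutor: How much does one group on C3 shift the barrier, and does it shift the way C3-C8 forms? Start with the methoxy member as drawn: `CO/[CH:3]=[CH:1]/[CH:5]=[CH2:9].O=C1C=CC(=O)[CH:4]=[C:8]1F>>CO[C@@H:3]1[CH:1]=[CH:5][CH2:9][C@H:4]2C(=O)C=CC(=O)[C@@:8]12F`. Its diene is `[CH2:9]=[CH:5]/[CH:1]=[CH:3]/OC`, the diene of the methyl member is `[CH2:9]=[CH:5]/[CH:1]=[CH:3]/C`, and the dienophile in both is `O=C1C=CC(=O)[C:8](F)=[CH:4]1`. C3 and C9 are the two ends of the diene, and C4 and C8 are the two carbons of the dienophile that take part, with the fluorine on C8. Two bonds form, C9-C4 and C3-C8, and a ring of six atoms closes. C5-C1 rises to a double bond, while C9-C5, C1-C3 and C4-C8 each drops to a single bond. Both carbonyl groups and the remaining ring double bond of the dienophile stay as drawn. The same bonds form in the methyl member. The group that changes stands on C3, an atom that gains a bond.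

So what does the swap do to the barrier? The setting, unless another is named: electronic energy, ωB97M-V/def2-TZVP//B3LYP-D3(BJ)/def2-SVP, the gas phase; a barrier is measured from the separated molecules. Each member's transition state is the exo one; the endo paths are not compared here. Going from the methyl member to the methoxy member lowers the barrier in electronic energy above the separated molecules at ωB97M-V/def2-TZVP//B3LYP-D3(BJ)/def2-SVP in the gas phase by 1.1 kcal/mol, from 16.8 kcal/mol to 15.7 kcal/mol.

Now look at each transition state. Bond orders are Wiberg bond orders in the IAO basis and charges are IAO charges, at B3LYP-D3(BJ)/def2-SVP. The transition state is early in both members. The group stands on C3. The bond to ask about is C3-C8: how far has it come in each member? C9-C4 is further along than C3-C8 at the transition state of the methyl member, and at the transition state of the methoxy member, C3-C8 is less advanced than C9-C4.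

How evenly do the two new bonds change? The synchronicity at the transition state of the methoxy member, 0.59, is smaller than that at the transition state of the methyl member, 0.66.

What charge sits on the carbon that carries the group? The charge on C3 at the transition state of the methyl member, -0.07 e, is more negative than that at the transition state of the methoxy member, 0.11 e. Across the forming bond, the charge on C8 at the transition state of the methyl member, 0.23 e, is more positive than that at the transition state of the methoxy member, 0.20 e. For the rest, the two members are about the same in the mean share of their change in bond order that the two forming bonds have made, the charge on C9 and the charge on C4, all at the transition state.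

Where does the step end? The reaction energy in electronic energy between the separate, relaxed molecules of the two sides at ωB97M-V/def2-TZVP//B3LYP-D3(BJ)/def2-SVP in the gas phase for the methyl member, -44.7 kcal/mol, is lower than that for the methoxy member, -38.9 kcal/mol.

And how far does the effect on the barrier hang on the level of theory? The barrier in electronic energy above the separated molecules at B3LYP-D3(BJ)/def2-SVP in the gas phase for the methyl member, 9.1 kcal/mol, is higher than that for the methoxy member, 7.9 kcal/mol.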